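`C[C:7](/[CH:4]=[N:1]/c1ccc(C(F)(F)F)cc1)=[N+:2]=[N-:9]`

N1-N9 is the one bond that has to be made in `C[C:7](/[CH:4]=[N:1]/c1ccc(C(F)(F)F)cc1)=[N+:2]=[N-:9]>>C[c:7]1[cH:4][n:1](-c2ccc(C(F)(F)F)cc2)[n:9][n:2]1`, and each pair of atoms joined on the left stays joined on the right. As drawn, from left to right, this step is a ring closure of an alpha-diazoimine to a 1,2,3-triazole.

What do you have on the left? Start at the diazo end of the molecule. N9 is the terminal nitrogen and bears the formal minus charge. N2 is the middle nitrogen, bears the formal plus charge, and has a double bond to N9 and another to C7. What else sits on C7? It carries a methyl group and is joined by a single bond to C4. C4 bears one hydrogen and has a double bond to N1, the imine nitrogen. N1 carries a benzene ring, and that ring has a trifluoromethyl group in the para position to N1.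

Now read along the chain N9, N2, C7, C4, N1. You have five atoms, and the new bond joins its two ends, so a five-membered ring closes. What else changes in the drawing? N1-C4 and N2-C7 drop to single bonds, and C4-C7 gains double-bond character.

What is new on the right? You now have a neutral ring of three nitrogens and two carbons, with both formal charges gone. N1 bears C4, N9 and its benzene ring, and N9 has N1 and N2 as its two neighbours.

B3LYP-D3(BJ)/def2-SVP for energies, geometries and harmonic frequencies alike, an ideal gas at 298.15 K and 1 atm; in this class one molecule passes through the saddle point, and barriers count from the minimum at the reactant end of the path. Three terms lead from the electronic barrier to the free energy of activation: zero-point energy, thermal enthalpy, and minus the temperature times the entropy, each as a change. For this step the calculation gives 6.9 kcal/mol in electronic energy and 7.9 kcal/mol in free energy: its correction is +1.0 kcal/mol. Taken alone the entropy term amounts to +1.9 kcal/mol; with one molecule, translation is kept and rotation nearly so, and what changes is vibration. In the 38 steps counted for this class the median correction is +0.8 kcal/mol, four in five from +0.2 kcal/mol to +1.1 kcal/mol; this step's correction lies inside that range. The rule to carry over: electronic barrier plus 0.8 kcal/mol gives the barrier in free energy, within 0.6 kcal/mol for at least four in five counted steps. Applied here the rule yields 7.7 kcal/mol, the calculation 7.9 kcal/mol; that leaves 0.2 kcal/mol, which is inside the margin.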